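`Cl[C:1](=[CH2:3])[CH:4]=[O:8].C1C[CH:6]=[CH:5]O1>>Cl[C:1]1=[CH:4][O:8][C@H:6]2CCO[C@H:5]2[CH2:3]1`

`F[C:1](=[CH2:3])[CH:4]=[O:8].C1C[CH:6]=[CH:5]O1>>F[C:1]1=[CH:4][O:8][C@@H:6]2CCO[C@@H:5]2[CH2:3]1`

Each of the two reactions drawn here, read from left to right, is a hetero-Diels-Alder reaction of a heterodiene with an alkene.

One swap separates the two: the chloro member has chlorine on C1, and the fluoro member has fluorine on that same atom. Everything else in the drawings is shared, except that the products are drawn with mirror-image configurations at C5 and C6; that hand is arbitrary, as each reaction gives both enantiomers. Each heterodiene is an enal. C3 is a methylene end, double-bonded to C1; C1 is singly bonded to the aldehyde carbon C4; and C4 carries the double-bonded oxygen O8. The alkene, the same molecule in both members, is a five-membered ring holding one oxygen and the C5-C6 double bond, with C5 the carbon attached to the ring oxygen. Two bonds form: C3-C5 forms and O8-C6 forms. C3-C1 drops to a single bond, C4-O8 drops to a single bond, C5-C6 drops to a single bond, and C1-C4 rises to a double bond. The halogen sits on C1, which belongs to neither new bond. C1 is directly attached to C3, one end of the new C3-C5 bond. Each product is bicyclic: a six-membered ring of C1, C4, O8, C6, C5 and C3, fused at the C5-C6 bond to the five-membered ring from the alkene.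

All barriers here are electronic energies from one level, B3LYP-D3(BJ)/def2-SVP; both media use one set of geometries, optimised in the gas phase; a gap is called only where it is larger than 1.0 kcal/mol; a barrier means, for both members, the height above the separated molecules. Each member's transition state is the endo one; the exo paths are not compared here.

The barriers in the gas phase are 17.3 kcal/mol for the chloro member and 19.8 kcal/mol for the fluoro member; the chloro member's is the lower by 2.5 kcal/mol.

The chloro member's barrier stands at 17.2 kcal/mol and the fluoro member's at 19.8 kcal/mol in a conductor-like polarizable continuum model of toluene; the chloro member's is the lower by 2.6 kcal/mol.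

The chloro member's barrier moves by -0.1 kcal/mol from the gas phase to the conductor-like model of toluene, the fluoro member's by 0.0 kcal/mol; the gap between the two, counted as the fluoro member's barrier less the chloro member's, changes from +2.5 kcal/mol to +2.6 kcal/mol, by 0.1 kcal/mol.

Taking the counted pairs of the class together, 110 pairs of 138 reactions, barriers move by 0.5 kcal/mol in the median, gaps by 0.2 kcal/mol, each taken without its sign; in eight of ten pairs the gap moves by 0.6 kcal/mol at most; the order that is called in the gas phase, in 65 pairs, stands in the conductor-like model of toluene in 63, is turned round in none and is too close to call in 2; this pair is among those counted.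

If a further pair of this class is in question, the gap in the gas phase carries over to the conductor-like model of toluene as it is, within 0.6 kcal/mol in eight cases of ten; against a gap's 0.2 kcal/mol, a barrier's own median move is 0.5 kcal/mol: twice as much or more; the 0.6 kcal/mol comes from the spread of the gaps' moves and says nothing of the error of the continuum model.

This pair's own move of the gap, 0.1 kcal/mol, lies within the 0.6 kcal/mol that covers eight cases of ten; the order of the two holds, with the chloro member the lower in the gas phase as in the conductor-like model of toluene.

How often such an estimate holds was counted on some computed cases of the class; for further cases it may hold less often.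

With the geometries unchanged, a better level, ωB97M-V/def2-TZVP, gives gas-phase barriers of 25.0 kcal/mol for the chloro member and 27.9 kcal/mol for the fluoro member.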